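`c1ccc([C:3]#[N+:9][N-:1][C:2](c2cccnc2)=[CH2:7])cc1>>c1ccc([C:3]2=[N:9][N:1]=[C:2](c3cccnc3)[CH2:7]2)cc1`

`FC(F)[C:2](=[CH2:7])[N-:1][N+:9]#[C:3]c1ccccc1>>FC(F)[C:2]1=[N:1][N:9]=[C:3](c2ccccc2)[CH2:7]1`

One class holds both reactions shown: taken from left to right as drawn, either one is a 1,5-electrocyclisation of an N-vinyl nitrile imine.

One group is changed between the two structures: the 3-pyridyl member carries a 3-pyridyl ring on C2, and the difluoromethyl member carries a difluoromethyl group on that atom. On the left-hand side of each reaction stands an open chain: a phenyl ring on C3, C3 triply bonded to N9, N9 joined to N1, N1 joined to C2, and C2 doubly bonded to the methylene end C7. N9 bears a formal positive charge and N1 a formal negative charge. On the right-hand side of each reaction stands one neutral molecule with a five-membered ring. The ring atoms are C3, N9, N1, C2 and C7, and both formal charges are gone. The new bond is C3-C7, which closes the ring between the two ends of the chain. No link between two atoms is lost. C3-N9 is drawn as a triple bond on the left and as a double bond on the right. C2-C7 drops to a single bond, and N1-C2 rises to a double bond. The changed group sits on C2 on both sides. C2 is an atom whose bonds change: it is one end of N1-C2 and of C2-C7, and it stands next to C7, one of the two atoms of the new bond.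

Two reaction energies within 1.0 kcal/mol of each other are too close to call; otherwise the more negative one is named as the lower; neither kind of energy has structures of its own: structures and harmonic frequencies are those of B3LYP-D3(BJ)/def2-SVP; the reaction energies compared come from the single level B3LYP-D3(BJ)/def2-SVP, for the gas phase; right-hand side less left-hand side, taken between the reactant and the product, each at its lowest located minimum: that is either member's reaction energy; each free energy is that of ideal gases at 1 atm and 298.15 K. In electronic energy the 3-pyridyl member shows a reaction energy of -41.9 kcal/mol, the difluoromethyl member one of -38.7 kcal/mol; the 3-pyridyl member's reaction energy is the lower of the two, by 3.2 kcal/mol. The 3-pyridyl member's reaction energy in free energy amounts to -38.0 kcal/mol, the difluoromethyl member's to -35.1 kcal/mol, so that the 3-pyridyl member lies 2.9 kcal/mol lower. Run the difluoromethyl member's reaction forwards and the 3-pyridyl member's backwards, on paper: the energy of that exchange is the difluoromethyl member's reaction energy less the 3-pyridyl member's. On going from electronic energy to free energy the reaction energy of the 3-pyridyl member shifts by +3.9 kcal/mol, the one of the difluoromethyl member by +3.6 kcal/mol; that takes the difference from +3.2 kcal/mol to +2.9 kcal/mol: a change of 0.3 kcal/mol. The count for this class covers 86 pairs built from 59 reactions: 0.3 kcal/mol is the median size of a difference's change, 3.6 kcal/mol that of a reaction energy's shift; in eight pairs out of ten the change is 0.7 kcal/mol or less; ranking is possible in electronic energy for 54 pairs: in free energy the ranking comes out the same in 49, opposite in none, too close to call in 5; that count includes this pair. In the case of one more pair from this class, take the difference in free energy to be its value in electronic energy: within 0.7 kcal/mol of that value eight times out of ten; the ranking is kept in 49 of 54 ranked pairs; single reaction energies are shifted at least twice as much, 3.6 kcal/mol against 0.3 kcal/mol in the median; whether the harmonic treatment is right in itself, these counts do not say. The rule, applied to this pair, misses by 0.3 kcal/mol, within the 0.7 kcal/mol allowed; the 3-pyridyl member stays the lower member, in electronic energy and in free energy.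

How often such an estimate holds was counted on some computed cases of the class; for further cases it may hold less often.

The electronic reaction energies are better taken from ωB97M-V/def2-TZVP, which on the same geometries gives -52.4 kcal/mol for the 3-pyridyl member and -50.5 kcal/mol for the difluoromethyl member.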